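The bonds that have to be made in `Clc1cccc([N:8]=[N+:7]=[N-:9])c1.C[C:3]#[C:4]Br>>C[c:3]1[n:8](-c2cccc(Cl)c2)[n:7][n:9][c:4]1Br` are N8-C3 and N9-C4, and C3-C4, drawn as a triple bond in the alkyne, ends as a bond of a new ring. The step drawn here, read from left to right, is a 1,3-dipolar cycloaddition of an azide to an alkyne. The azide is a benzene ring with two substituents, the azide group and a chlorine atom, placed meta to each other. Its three nitrogen atoms form an unbranched chain: N8 is bonded to the benzene ring, N7 is the middle atom and carries a formal positive charge, and N9 is the terminal atom and carries a formal negative charge. The chlorine stands on the benzene ring, outside the bonds that change. The alkyne is a chain of three carbon atoms. Its triple bond joins C3, which bears a methyl group, to C4, which bears a bromine atom, and neither alkyne carbon bears hydrogen. The two ends of the nitrogen chain are the atoms that bond to the alkyne: the nitrogen bearing the benzene ring, N8, bonds to the carbon bearing the methyl group, C3, and the terminal nitrogen, N9, bonds to the carbon bearing bromine, C4. Every atom of both molecules stays in the product. The product is a five-membered ring of three nitrogen atoms and two carbon atoms. In that ring N8 bears the chlorinated benzene ring, C3 the methyl group and C4 the bromine, while N7 and N9 bear no substituent, and the drawn product shows no formal charges. On geometries from B3LYP-D3(BJ)/def2-SVP throughout: electronic energies in the gas phase, with barriers from the separated molecules. Between B3LYP/def2-SVP and B3LYP-D3(BJ)/def2-SVP this step's barrier moves by -7.0 kcal/mol: from 23.2 kcal/mol to 16.2 kcal/mol. The 125 steps of its class computed alike show -6.6 kcal/mol in the median for that change, eight of ten between -8.0 kcal/mol and -5.2 kcal/mol: this step lies inside that span. The barrier at B3LYP/def2-SVP with the class's median added came within 1.4 kcal/mol of the barrier at B3LYP-D3(BJ)/def2-SVP in eight of ten or more of these steps: allow for as much on a next step of the class. For this step too the sum came within the allowance: 16.6 kcal/mol, 0.4 kcal/mol from its barrier at B3LYP-D3(BJ)/def2-SVP.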